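The alkyne `Fc1cccc([C:2]#[CH:4])c1` has two reacting carbons. C2 bears the benzene ring, with the fluorine meta to the alkyne on that ring, and C4 bears a hydrogen. Nitrous oxide, `[N-:1]=[N+:7]=[O:5]`, is a chain of three atoms: N1 at one end with the negative formal charge, N7 in the middle with the positive one, and O5 at the other end. The chain carries nothing else.

Which end of the chain goes to which carbon? The step as drawn reads `[N-:1]=[N+:7]=[O:5].Fc1cccc([C:2]#[CH:4])c1>>Fc1cccc(-[c:2]2[o:5][n:7][n:1][cH:4]2)c1`. O5 bonds to C2, the carbon with the benzene ring, and N1 bonds to C4, the carbon with the hydrogen. Two bonds form, O5-C2 and N1-C4, and the product has a new ring of five atoms: O5, N7, N1, C4 and C2.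

As drawn, from left to right, this step is a 1,3-dipolar cycloaddition of nitrous oxide to an alkyne.

Where was the path located? The saddle point and the minima on both sides were optimised at B3LYP-D3(BJ)/def2-SVP, and at the saddle point the reacting atoms form a ring of five atoms. Every other level below is a single point on those geometries.

How high is the barrier, and what is the number at each level? Here the level is B3LYP-D3(BJ)/def2-SVP in the gas phase, energies are told in electronic energy and a barrier is measured from the separated molecules, save where something else is named. The calculation arrives at a barrier that comes to 23.3 kcal/mol in electronic energy above the separated molecules at B3LYP-D3(BJ)/def2-SVP in the gas phase. For the step as a whole, the figure is a -45.8 kcal/mol reaction energy in electronic energy between the separate, relaxed molecules of the two sides at B3LYP-D3(BJ)/def2-SVP in the gas phase.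

What number comes when the basis set alone changes? On those geometries the calculation yields a barrier that comes to 26.6 kcal/mol in electronic energy above the separated molecules at B3LYP-D3(BJ)/def2-TZVP//B3LYP-D3(BJ)/def2-SVP in the gas phase. The step as a whole comes to a -40.0 kcal/mol reaction energy in electronic energy between the separate, relaxed molecules of the two sides at B3LYP-D3(BJ)/def2-TZVP//B3LYP-D3(BJ)/def2-SVP in the gas phase. With B3LYP-D3(BJ)/def2-SVP as the reference, B3LYP-D3(BJ)/def2-TZVP//B3LYP-D3(BJ)/def2-SVP gives a barrier, counted from the separated molecules, that is 3.3 kcal/mol higher, in electronic energy in the gas phase.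

And with another functional on the first basis set? On the same geometries the calculation lands on a barrier that comes to 23.7 kcal/mol in electronic energy above the separated molecules at PBE0-D3(BJ)/def2-SVP//B3LYP-D3(BJ)/def2-SVP in the gas phase. The figure for the whole step is a -51.6 kcal/mol reaction energy in electronic energy between the separate, relaxed molecules of the two sides at PBE0-D3(BJ)/def2-SVP//B3LYP-D3(BJ)/def2-SVP in the gas phase. With B3LYP-D3(BJ)/def2-SVP as the reference, PBE0-D3(BJ)/def2-SVP//B3LYP-D3(BJ)/def2-SVP moves the barrier, counted from the separated molecules, by no more than 0.4 kcal/mol, in electronic energy in the gas phase: the two values count as about the same.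

What remains is a level that differs in both functional and basis set: what does it give? On those geometries again, the calculation has a barrier that comes to 29.2 kcal/mol in electronic energy above the separated molecules at ωB97X-D/6-311+G(d,p)//B3LYP-D3(BJ)/def2-SVP in the gas phase. The whole step stands at a -45.0 kcal/mol reaction energy in electronic energy between the separate, relaxed molecules of the two sides at ωB97X-D/6-311+G(d,p)//B3LYP-D3(BJ)/def2-SVP in the gas phase. With B3LYP-D3(BJ)/def2-SVP as the reference, ωB97X-D/6-311+G(d,p)//B3LYP-D3(BJ)/def2-SVP gives a barrier, counted from the separated molecules, that is 5.9 kcal/mol higher, in electronic energy in the gas phase.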